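Two bonds to make in `c1ccc(O[C:7]([CH:5]=[C:3]=[O:2])=[O:10])cc1.C[C:6](CF)=[O:4]>>C[C@@:6]1(CF)[O:10][C:7](Oc2ccccc2)=[CH:5][C:3](=[O:2])[O:4]1`: O10-C6 and C3-O4. As drawn, from left to right, this step is a [4+2] cycloaddition of an alpha-oxoketene with a carbonyl compound to a 1,3-dioxin-4-one. Notes to self on what is drawn. Take the ketene, `[O:2]=[C:3]=[CH:5][C:7](=[O:10])Oc1ccccc1`. It is a phenyl ester: the ester carbon C7 carries the carbonyl oxygen O10, the phenoxy group and C5. C5 bears one hydrogen and is double-bonded to C3, and C3 is double-bonded to O2, which makes up the ketene end. So O10, C7, C5 and C3 form a chain of four atoms, and its two end atoms, O10 and C3, are the ones that take up the new bonds. The other molecule, `C[C:6](=[O:4])CF`, is a ketone: its carbonyl carbon C6 carries a methyl group and a fluoromethyl group, and O4 is its oxygen. The pairing is end to end, O10 onto C6 and O4 onto C3. Nothing breaks outright as drawn; every old bond among these atoms stays a bond. O10-C7 drops to a single bond, C5-C3 drops to a single bond and C6-O4 drops to a single bond, while C7-C5 rises to a double bond. No hydrogen moves, and the fluorine stays on its carbon. What is new in `C[C@:6]1(CF)[O:4][C:3](=[O:2])[CH:5]=[C:7](Oc2ccccc2)[O:10]1` is a six-membered ring of C6, O10, C7, C5, C3 and O4. C6 now bears two ring oxygens beside its methyl and fluoromethyl groups and is drawn with one configuration; C7 bears the phenoxy group on the ring double bond to C5; C3 is a carbonyl carbon holding O2 and the ring oxygen O4. Counted from the complex of the two partners: electronic energies, gas phase, geometries from B3LYP-D3(BJ)/def2-SVP throughout. Counted from the separated molecules this step's barrier at M06-2X/def2-TZVP is 6.6 kcal/mol: the two first bind to a complex 7.9 kcal/mol below them, and it is from that complex that the climb to the saddle point starts; so the barriers here count from it. -1.1 kcal/mol: by so much this step's barrier moves from M06-2X/def2-TZVP, 14.5 kcal/mol, to ωB97M-V/def2-TZVP, 13.4 kcal/mol. That move has a median of -1.1 kcal/mol in its class (248 steps computed alike) and runs from -1.5 kcal/mol to -0.7 kcal/mol in eight of ten: this step lies inside that span. What to allow for on a next step of this class computed alike: 0.4 kcal/mol around the barrier at M06-2X/def2-TZVP with the class's median added, as in eight of ten or more of these steps. For this step the sum is 13.4 kcal/mol and the barrier at ωB97M-V/def2-TZVP 13.4 kcal/mol: 0.0 kcal/mol apart, within the allowance; with nothing added the two barriers lie 1.1 kcal/mol apart; this step is itself among the 248 steps counted.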